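How far along its path does the saddle point of this step lie, and does the step go with the others of its class?

Let us start with what sits on the reacting atoms in the reaction as drawn: `CC[C@@H:5]1[CH2:9][C:7](c2ccccc2)=[N:2]1>>CC/[CH:5]=[N:2]\[C:7](c1ccccc1)=[CH2:9]`. C5 bears an ethyl group and one hydrogen. C7 bears a phenyl group. C9 bears two hydrogens and N2 bears no group at all. The two atoms with a carbon group, C5 and C7, are not bonded to each other: C9 stands between them on one side and N2 on the other. The ethyl group and the phenyl group are therefore each one bond away from both C9 and N2.

Now the two molecules as wholes. The reactant, `CC[C@@H]1CC(c2ccccc2)=N1`, is a ring of four atoms with one nitrogen and one double bond in it. The product, `C=C(/N=C\CC)c1ccccc1`, is an open chain with two double bonds and the phenyl group on it.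

The step drawn here, read from left to right, is a four-electron ring opening of a 1-azetine.

Take the bonds one at a time, reading from left to right. In the reactant, C5 is joined to N2 and to C9, C9 is joined to C7, and C7 is joined back to N2 by the double bond. C9-C5 breaks, and no new bond forms anywhere in the step. The other three links stay in place and change their order: C9-C7 rises to a double bond, N2-C5 rises to a double bond, and C7-N2 drops to a single bond. Read along the product, the chain runs from C5 through N2 and C7 to C9, and C9 has become a methylene end.

Now each atom in turn. C5 is a stereocentre in the reactant, with four different partners; in the product it has three partners, and the stereocentre is gone. C7 has the same three partners on both sides, the phenyl group, N2 and C9, and its double bond has moved from N2 to C9. All four changing bonds lie among C5, N2, C7 and C9, and the ethyl and phenyl groups keep their own bonds throughout.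

At B3LYP-D3(BJ)/def2-SVP in the gas phase: electronic energies, counted from the minimum at the reactant end of the path; a bond's progress is the share made of its change in Wiberg bond order between the path's two ends. The barrier comes to 38.4 kcal/mol, the reaction energy to -1.3 kcal/mol. The saddle point has C9-C5 at 2.16 Å (bond order 0.54). The 284 steps of its class, computed alike, have a median of 46% for how far the breaking bond has come at the saddle point, and eight of ten lie between 44% and 50%; here it is 47%: this step lies inside that span. These steps split at their median reaction energy, -6.2 kcal/mol: the more downhill half has its saddle points at a median of 45%, the other half at 47%: in this class the bonds have come less far at the saddle points of the more downhill steps; this step is of the less downhill half. The 87 classes computed alike, cut in three by their median reaction energies: in the most downhill third (-107.9 kcal/mol to -31.5 kcal/mol) the classes' saddle points lie at a median of 27%, in the middle third at 39%, in the third at the uphill end (-9.5 kcal/mol to +39.7 kcal/mol) at 51%; this step's class, at -6.2 kcal/mol, is of the last third; for related steps textbooks know this direction, the more downhill the earlier the saddle point, as the Hammond postulate. A next step of this step's class has 4 points to allow for around the class's median: eight of ten or more of its steps keep within that; less far the more downhill that next step is. This step's reaction energy is better taken from ωB97M-V/def2-TZVP, which on the same geometries gives +2.6 kcal/mol. In electronic energy the step is therefore uphill, not downhill. At ωB97M-V/def2-TZVP the median reaction energy for this step's class would be about -1 kcal/mol in place of -6.2 kcal/mol.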